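One bond has to break in `CO[C@@H:6]1[C:4](=O)[CH:3]=[C:8]1c1ccc(Br)cc1>>CO/[CH:6]=[C:8](/c1ccc(Br)cc1)[CH:3]=[C:4]=O`, namely C4-C6, and no new bond has to form between atoms that were apart. Three bonds that stay in place change their order: C4-C3 rises to a double bond, C8-C6 rises to a double bond and C3-C8 drops to a single bond. The step drawn here, read from left to right, is an electrocyclic ring opening of a cyclobutenone to a vinylketene. The reactant holds a ring of four carbon atoms. In that ring, C4 carries the carbonyl oxygen, C6 carries the methoxy group and a hydrogen, C8 carries the bromophenyl group, and C3 carries a hydrogen. Cutting C4-C6 leaves an open chain that runs from C6 through C8 and C3 to C4, with the oxygen still on C4 and each substituent still on its carbon. The chain ends in two adjacent double bonds, spanning C3, C4 and the oxygen, and the methoxy group now stands on an alkene carbon.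

Three questions are open. How high does the saddle point of this step lie above the reactant? How far does that height differ from one level of theory to another? On which side of the step does the energy lie lower?

The saddle point and the minima on both sides were optimised at B3LYP-D3(BJ)/def2-SVP in the gas phase, and every other level named below is a single point on those geometries. Unless something else is named, an energy here is an electronic energy at B3LYP-D3(BJ)/def2-SVP in the gas phase, and a barrier is counted from the reactant at its lowest located minimum. For the step as drawn, the calculation finds a barrier in electronic energy above the reactant at its lowest located minimum at B3LYP-D3(BJ)/def2-SVP in the gas phase that comes to 33.2 kcal/mol. The two sides are then related by a -3.6 kcal/mol reaction energy in electronic energy between the separate, relaxed molecules of the two sides at B3LYP-D3(BJ)/def2-SVP in the gas phase.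

The first single points to take up share their basis set with the optimisation. The step here has a barrier in electronic energy above the reactant at its lowest located minimum at B3LYP/def2-SVP//B3LYP-D3(BJ)/def2-SVP in the gas phase that comes to 33.5 kcal/mol, beside a -4.4 kcal/mol reaction energy in electronic energy between the separate, relaxed molecules of the two sides at B3LYP/def2-SVP//B3LYP-D3(BJ)/def2-SVP in the gas phase. Going from B3LYP-D3(BJ)/def2-SVP to B3LYP/def2-SVP//B3LYP-D3(BJ)/def2-SVP, in electronic energy in the gas phase, moves the barrier, counted from the reactant at its lowest located minimum, by 0.3 kcal/mol, which counts as about the same.

Two further levels carry another functional and another basis set. The first of them gives a barrier in electronic energy above the reactant at its lowest located minimum at PBE0-D3(BJ)/def2-TZVP//B3LYP-D3(BJ)/def2-SVP in the gas phase that comes to 34.6 kcal/mol, together with a -0.2 kcal/mol reaction energy in electronic energy between the separate, relaxed molecules of the two sides at PBE0-D3(BJ)/def2-TZVP//B3LYP-D3(BJ)/def2-SVP in the gas phase. Going from B3LYP-D3(BJ)/def2-SVP to PBE0-D3(BJ)/def2-TZVP//B3LYP-D3(BJ)/def2-SVP, in electronic energy in the gas phase, raises the barrier, counted from the reactant at its lowest located minimum, by 1.5 kcal/mol.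

On the same geometries the second of them gives a barrier in electronic energy above the reactant at its lowest located minimum at ωB97M-V/def2-TZVP//B3LYP-D3(BJ)/def2-SVP in the gas phase that comes to 37.3 kcal/mol, beside a -1.3 kcal/mol reaction energy in electronic energy between the separate, relaxed molecules of the two sides at ωB97M-V/def2-TZVP//B3LYP-D3(BJ)/def2-SVP in the gas phase. Going from B3LYP-D3(BJ)/def2-SVP to ωB97M-V/def2-TZVP//B3LYP-D3(BJ)/def2-SVP, in electronic energy in the gas phase, raises the barrier, counted from the reactant at its lowest located minimum, by 4.1 kcal/mol.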